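`O=[C:1]([OH:6])[C:7](O)(O)C[CH:9]=[O:3]`

The acid group sits directly on C7: its carbon C1 bears a carbonyl oxygen and the hydroxyl oxygen O6, which carries H6. C7 also bears two hydroxyl groups and a methylene group, and that methylene group links it to C9, the carbon of an aldehyde group whose oxygen is O3. The starting molecule is `O=[C:1]([OH:6])[C:7](O)(O)C[CH:9]=[O:3]`, and the whole step as drawn is `O=[C:1]([OH:6])[C:7](O)(O)C[CH:9]=[O:3]>>O[C:7]1(O)C[CH:9]1[OH:3].O=[C:1]=[O:6]`. The steps of one class all share one pattern of changing bonds between the same elements; in this step a carbon-carbon bond forms, a hydrogen-oxygen bond forms, a carbon-carbon bond breaks, a hydrogen-oxygen bond breaks, a carbon-oxygen single bond becomes a double bond and a carbon-oxygen double bond becomes a single bond; the members are steps that start from one molecule, taken from two public data sets and computed anew. In the steps of one class the same bonds change and the same ones share an atom; the members have at most 10 non-hydrogen atoms.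

C7-C1 breaks, and C1 departs with O6 and the carbonyl oxygen as carbon dioxide, `O=[C:1]=[O:6]`. O6-H6 breaks, and O3-H6 forms on the aldehyde oxygen. C1-O6 rises to a double bond, which gives C1 two double bonds to oxygen. C9-O3 drops to a single bond. C7-C9 forms between two carbons that the methylene group already links. At the saddle point the reacting atoms C1, O6, H6, O3, C9 and C7 form a ring of six atoms. The ring product is `O[C:7]1(O)C[CH:9]1[OH:3]`, and what is new in it is a three-membered carbon ring of C7, C9 and the methylene carbon. In that ring C7 bears two hydroxyl groups, and C9 bears a hydrogen and the new hydroxyl group made of O3 and the former H6.

In this class one molecule passes through the saddle point; level, geometries and harmonic frequencies: B3LYP-D3(BJ)/def2-SVP; an ideal gas, 298.15 K, 1 atm; barriers count from the minimum at the reactant end of the path. The Gibbs free energy of activation is the electronic barrier plus the changes in zero-point energy and thermal enthalpy, plus the entropy term, which is minus the temperature times the change in entropy. This step's barrier: 52.5 kcal/mol in electronic energy, 49.7 kcal/mol in free energy; the correction is -2.8 kcal/mol. 162 steps counted for the class: a median correction of -2.6 kcal/mol, four in five between -4.0 kcal/mol and -1.5 kcal/mol; this step's correction lies inside that range. An estimate for a further step of the class: its electronic barrier with 2.6 kcal/mol taken off, give or take 1.4 kcal/mol; at least four counted steps in five bear that out. Here: 49.9 kcal/mol with the median correction, 49.7 kcal/mol by the calculation: 0.2 kcal/mol apart, inside the margin.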